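`C/[N:6]=[N+:8](\C)[N-:4]c1cccc(F)c1.[CH:7]#[CH:1]`

I start with the atoms that must react. N6 carries a methyl group. N8, next to it, carries a second methyl group and the formal positive charge. N4 carries the formal negative charge and an aryl ring with a meta fluorine. C1 and C7 carry only hydrogen.

I write the step down: `C/[N:6]=[N+:8](\C)[N-:4]c1cccc(F)c1.[CH:7]#[CH:1]>>C[N:6]1[N:8](C)[N:4](c2cccc(F)c2)[CH:1]=[CH:7]1`.

As drawn, from left to right, this step is a 1,3-dipolar cycloaddition of an azimine to an alkyne.

N6-C7 forms. N4-C1 forms. N6-N8 drops to a single bond. The product ring has five atoms, and its carbons keep a double bond.

How hard should this be? The forecaster reasoned that the bent dipole would need little distortion. It expected the lone pairs on both nitrogen ends to make the dipole electron-rich. The small alkyne should meet little hindrance from the methyl groups or the aryl ring. The forecaster concluded that the barrier should be that of a reactive nitrogen dipole meeting an unactivated alkyne.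

And the overall energy? The forecaster reasoned that the step should run downhill, short of the extreme. Two new nitrogen-carbon sigma bonds would replace a nitrogen-nitrogen double bond and one alkyne pi bond. It expected the two weak adjacent nitrogen-nitrogen single bonds of the product to limit the release. The lost delocalization between N4 and the aryl ring should limit it further.

Now I need energies. What follows is electronic energy at ωB97M-V/def2-TZVP on geometries from B3LYP-D3(BJ)/def2-SVP in the gas phase wherever nothing else is named, with each barrier counted from the separated molecules.

The calculation gives a 16.0 kcal/mol barrier in electronic energy above the separated molecules at ωB97M-V/def2-TZVP//B3LYP-D3(BJ)/def2-SVP in the gas phase.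

On the barrier: the blind forecast of 13.0 kcal/mol for the barrier in electronic energy above the separated molecules at ωB97M-V/def2-TZVP//B3LYP-D3(BJ)/def2-SVP in the gas phase was 3.0 kcal/mol too low.

Now the zero. A second count gives a 19.8 kcal/mol barrier in electronic energy above the complex of the two partners at ωB97M-V/def2-TZVP//B3LYP-D3(BJ)/def2-SVP in the gas phase.

I look at the same gap on the geometry's own level.

Counted from the complex of the two partners the barrier in electronic energy at B3LYP-D3(BJ)/def2-SVP in the gas phase is 4.8 kcal/mol higher than counted from the separated molecules. Keep basis-set superposition in mind: with a double-zeta basis, partners that sit close use each other's basis functions, so the complex and the saddle point both come out a few kcal/mol too low relative to the separated molecules.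

Next I keep the geometries and change the method.

On the geometries optimised at B3LYP-D3(BJ)/def2-SVP, the saddle point's and those of the minima on both sides, the barrier in electronic energy above the separated molecules in the gas phase comes to 12.7 kcal/mol at B3LYP-D3(BJ)/def2-SVP, 13.1 kcal/mol at M06-2X/6-31G(d), 14.0 kcal/mol at PBE0-D3(BJ)/def2-TZVP, 17.1 kcal/mol at ωB97X-D/6-311+G(d,p) and 16.0 kcal/mol at ωB97M-V/def2-TZVP.

I take the shifts one at a time.

First, going from B3LYP-D3(BJ)/def2-SVP to M06-2X/6-31G(d)//B3LYP-D3(BJ)/def2-SVP, in electronic energy in the gas phase, moves the barrier, counted from the separated molecules, by 0.4 kcal/mol, which counts as about the same.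

Second, going from B3LYP-D3(BJ)/def2-SVP to PBE0-D3(BJ)/def2-TZVP//B3LYP-D3(BJ)/def2-SVP, in electronic energy in the gas phase, raises the barrier, counted from the separated molecules, by 1.4 kcal/mol.

Third, going from B3LYP-D3(BJ)/def2-SVP to ωB97X-D/6-311+G(d,p)//B3LYP-D3(BJ)/def2-SVP, in electronic energy in the gas phase, raises the barrier, counted from the separated molecules, by 4.4 kcal/mol.

The medium comes last, with four shifts. I begin with one solvent.

Going from the gas phase to a conductor-like polarizable continuum model of acetonitrile at B3LYP-D3(BJ)/def2-SVP, in electronic energy, raises the barrier, counted from the separated molecules, by 2.5 kcal/mol.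

Going from the gas phase to the SMD (solvation model based on density) continuum model of acetonitrile at B3LYP-D3(BJ)/def2-SVP, in electronic energy, raises the barrier, counted from the separated molecules, by 1.4 kcal/mol.

Then I take the other solvent.

Going from the gas phase to a conductor-like polarizable continuum model of toluene at B3LYP-D3(BJ)/def2-SVP, in electronic energy, raises the barrier, counted from the separated molecules, by 1.4 kcal/mol.

Going from the gas phase to the SMD (solvation model based on density) continuum model of toluene at B3LYP-D3(BJ)/def2-SVP, in electronic energy, moves the barrier, counted from the separated molecules, by 0.2 kcal/mol, which counts as about the same.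

Where does the step lead?

I get a -58.0 kcal/mol reaction energy in electronic energy between the separate, relaxed molecules of the two sides at ωB97M-V/def2-TZVP//B3LYP-D3(BJ)/def2-SVP in the gas phase.

The blind forecast of -47.0 kcal/mol for the reaction energy in electronic energy between the separate, relaxed molecules of the two sides at ωB97M-V/def2-TZVP//B3LYP-D3(BJ)/def2-SVP in the gas phase was 11.0 kcal/mol too high.

I also get a -47.1 kcal/mol reaction energy in electronic energy between the minima at the two ends of the path at ωB97M-V/def2-TZVP//B3LYP-D3(BJ)/def2-SVP in the gas phase.

I finish on a -45.8 kcal/mol reaction energy in electronic energy between the minima at the two ends of the path at B3LYP-D3(BJ)/def2-SVP in the gas phase.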